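A: The problem as it is set. Take the step `C/[CH:2]=[C:4](/O)[NH:8][C:1]#N>>[H]/[N:8]=[C:4](\O)[C@H:2](C)[C:1]#N`, in which one molecule gives one molecule. How high is the barrier, and which of the two bonds that form and break is further along at the transition state? On the convention: energies are given in electronic energy at B3LYP-D3/TZVP in the gas phase, unless something else is named, and a barrier is counted from the reactant as the data set optimised it on its own. The RGD1 data set reports no path followed from this saddle point at a DFT level; it assigned the saddle point to this reaction with a trained classifier; the energies, at B3LYP-D3/TZVP, are the set's own, and the bond orders and charges are ours, at B3LYP-D3(BJ)/def2-SVP on the set's geometries.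

B: Begin with the drawn structures. What is bonded to what?

A: In the reactant N8 carries a hydrogen and the cyano carbon C1, and it is bonded to C4. C4 bears the hydroxyl group and is doubly bonded to C2, which carries a methyl group and a hydrogen. In the product the cyano group stands on C2, and N8 is doubly bonded to C4.

B: So which bonds change?

A: C2-C1 forms. N8-C1 breaks. N8-C4 rises to a double bond, and C4-C2 drops to a single bond. The cyano group changes its place from one terminus of a three-atom chain to the other.

B: And the kind of transition state?

A: The reacting atoms C1, N8, C4 and C2 form a ring of four atoms.

B: What would one say about the barrier from the structures alone?

A: The forecaster pictured C1 bridging N8 and C2 with a partial bond to each. It reasoned that the cyano unit would act partly like an anion over a cation spread on N8, C4 and C2. The forecaster thought that the hydroxyl and methyl groups would steady that cation. It expected a small cyclic shift of this kind to be orbitally unfavourable, and it expected the heteroatoms to ease the cost.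

B: What does the calculation give?

A: The calculation gives a 55.4 kcal/mol barrier in electronic energy at B3LYP-D3/TZVP in the gas phase (above the reactant as the data set optimised it on its own). On the barrier: the blind forecast of 37.0 kcal/mol for the barrier in electronic energy at B3LYP-D3/TZVP in the gas phase (above the reactant as the data set optimised it on its own) lies 18.4 kcal/mol under the calculated value.

B: And the two sides against each other?

A: The forecaster reasoned that the product should be the more stable side, so that both partial bonds would be long at the saddle point. The calculation gives a reaction energy of -19.5 kcal/mol in electronic energy at B3LYP-D3/TZVP in the gas phase (between the molecules of the two sides, each as the data set optimised it on its own). For the way back it gives a reverse barrier of 74.9 kcal/mol in electronic energy at B3LYP-D3/TZVP in the gas phase (above the product as the data set optimised it on its own).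

B: Now the geometry of the ring. How long are the two bonds to C1?

A: The saddle point shows lengths of 1.90 Å for C2-C1 and 1.46 Å for N8-C1 at the transition state. On the forming bond: the forecast of 2.20 Å for C2-C1 is 0.30 Å longer than the calculated value. On the breaking bond: the forecast of 2.00 Å for N8-C1 is 0.54 Å longer than the calculated value.

B: Lengths of two different kinds of bond are hard to set side by side. How far has each changed?

A: For that one needs bond orders: the bond orders are of Wiberg's kind, in the IAO basis and the charges are IAO charges, at B3LYP-D3(BJ)/def2-SVP on the data set's geometries. The calculation gives a C2-C1 bond order of 0.50 at the transition state and an N8-C1 bond order of 0.89. On each bond's share of its change: C2-C1 has made 48% of its change in bond order, and N8-C1 has made 19% of its change in bond order.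

B: And the chain between N8 and C2?

A: There the calculation gives an N8-C4 bond order of 1.43 and a C4-C2 bond order of 1.13.

B: Does the migrating carbon carry charge?

A: The calculation puts 0.15 e on C1, with -0.25 e on N8 and -0.30 e on C2.

B: Then the position of the saddle point overall?

A: On the mean of the two bonds: the two forming and breaking bonds have made 33% of their change in bond order on average, and the transition state is early.

In short: a barrier of 55.4 kcal/mol in electronic energy at B3LYP-D3/TZVP in the gas phase (above the reactant as the data set optimised it on its own); C2-C1 further along than N8-C1 at the transition state.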